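`C[C:6](=[O:7])[C@@H:4](c1ccncc1)[SiH:5](C)C>>C/[C:6]([O:7][SiH:5](C)C)=[CH:4]/c1ccncc1`

`C[C:6](=[O:7])[C@H:4](c1cccnc1)[SiH:5](C)C>>C/[C:6]([O:7][SiH:5](C)C)=[CH:4]/c1cccnc1`

Read from left to right, both reactions drawn here are of one class: each is a 1,3-shift of a silyl group from carbon to oxygen.

The 4-pyridyl member and the 3-pyridyl member both start from a ketone with the same frame. C6 is the carbonyl carbon, double-bonded to O7 and carrying a methyl group. Its neighbour C4 carries one hydrogen, a pyridine ring and Si5, the silicon of a dimethylsilyl group that also has a hydrogen of its own. In both reactions Si5-C4 breaks and Si5-O7 forms. C4-C6 rises to a double bond and C6-O7 drops to a single bond. The products are silyl enol ethers: O7 links Si5 to C6, and C6 is double-bonded to C4, which still has its hydrogen and its ring. The one group changed is the pyridyl group, and it sits directly on C4, an atom that loses a bond to silicon. Each ring has six atoms, one of them nitrogen. In the 4-pyridyl member, C4 is joined to the ring carbon across from the nitrogen, with two ring carbons between them on either side. In the 3-pyridyl member, C4 is joined to a ring carbon with one ring carbon between it and the nitrogen.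

Electronic energy and the gas phase apply to every barrier here; each structure is the one optimised at B3LYP-D3(BJ)/def2-SVP, whatever the level of its energy; the two barriers have the same kind of zero: the reactant at its lowest located minimum; at 1.0 kcal/mol or less a gap counts as too close to call.

At B3LYP/def2-SVP the calculation gives 33.5 kcal/mol for the 4-pyridyl member and 35.0 kcal/mol for the 3-pyridyl member; the 4-pyridyl member's is the lower by 1.5 kcal/mol.

The 4-pyridyl member comes to a barrier of 33.8 kcal/mol at B3LYP-D3(BJ)/def2-SVP, the 3-pyridyl member to one of 35.0 kcal/mol; between the two lies a gap of 1.2 kcal/mol, the 4-pyridyl member being the lower.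

The barriers move by +0.3 kcal/mol for the 4-pyridyl member and by 0.0 kcal/mol for the 3-pyridyl member between B3LYP/def2-SVP and B3LYP-D3(BJ)/def2-SVP; taken as the 3-pyridyl member's barrier less the 4-pyridyl member's, the gap is +1.5 kcal/mol at B3LYP/def2-SVP and +1.2 kcal/mol at B3LYP-D3(BJ)/def2-SVP, a move of 0.3 kcal/mol.

For the 196 pairs counted in this class, which 185 reactions make up, the median size of a barrier's move is 0.7 kcal/mol, that of a gap's move 0.5 kcal/mol; 1.2 kcal/mol or less is the move of eight gaps in ten; counted over the 139 pairs whose gap is called at B3LYP/def2-SVP: the same order at B3LYP-D3(BJ)/def2-SVP in 109, the other order in 2, too close to call in 28; this pair is one of those counted.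

Should a further pair of this class come up, what the gap is at B3LYP/def2-SVP serves as the estimate at B3LYP-D3(BJ)/def2-SVP, and eight of ten stay within 1.2 kcal/mol of that; against a gap's 0.5 kcal/mol, a barrier's own median move is 0.7 kcal/mol: more, but not twice as much; the 1.2 kcal/mol comes from the spread of the gaps' moves and says nothing of the error of either level.

This pair's gap moves by 0.3 kcal/mol, within the allowance of 1.2 kcal/mol; the pair's order holds: the 4-pyridyl member has the lower barrier at B3LYP/def2-SVP and at B3LYP-D3(BJ)/def2-SVP.

How often such an estimate holds was counted on some computed cases of the class; for further cases it may hold less often.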